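The forecaster saw the drawn structures, the list of bonds that change, and the method to be applied; it saw no energy, no geometry and no bond order. The reactant is `OC1OCO1`, a ring of four atoms in which two carbons and two oxygens alternate, and the labelled reaction is `O[CH:1]1[O:3][CH2:9][O:6]1>>O[CH:1]=[O:3].[O:6]=[CH2:9]`. C1 carries a hydroxyl group outside the ring, while C9 is a methylene carbon. In the step under discussion C1-O6 breaks and C9-O3 breaks. The two ring bonds that remain are drawn single in the reactant and double in the products, C1-O3 in `O=CO` and C9-O6 in `C=O`. The four reacting atoms are the four ring atoms themselves.

From this the forecaster reasoned that the step is the reverse of a union of two carbonyl groups, and it thought that the two cleavages would not run evenly. The forecaster held that the hydroxyl group on C1 should decide which side opens further. It reasoned that positive character would build at C1 as C1-O6 stretches, and that the hydroxyl oxygen would support it. The forecaster argued that C9 could offer no such support, so C9-O3 should remain closer to an ordinary single bond. One cleaving bond was therefore expected to be much stretched at the saddle point and the other stretched by a smaller amount. On the position of the transition state, the forecaster reasoned that a large driving force should keep it from being late, and that partial separation of charge should place it midway. On the height, the forecaster thought that a ring of this kind would need a high barrier, and that the hydroxyl group should reduce it.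

The geometry comes next. The reactant minimum has C1-O6 measuring 1.43 Å at the reactant end of the path and C9-O3 measuring 1.42 Å. The calculation locates a saddle point with a single imaginary frequency of 765i cm-1, and it shows lengths of 1.94 Å for C1-O6 and 1.72 Å for C9-O3 at the transition state. In the motion along that mode, C1-O6 makes up 49% of the stretching of the two breaking bonds in the imaginary mode, and C9-O3 makes up 51% of the stretching of the two breaking bonds in the imaginary mode.

How far has the bonding changed at this point? A convention is needed for that question: by bond order is meant the Wiberg bond order in the IAO basis, by charge the IAO charge, at B3LYP-D3(BJ)/def2-SVP. For the two cleaving bonds, the bond order of C1-O6 at the transition state, 0.33, is smaller than that of C9-O3, 0.53. Expressed as progress, C1-O6 has made 65% of its change in bond order at the transition state, whereas C9-O3 has made 45% of its change in bond order. The two retained ring bonds show a bond order of 1.27 for C1-O3 and a bond order of 1.33 for C9-O6. The calculation also gives a synchronicity of 0.82 at the transition state, and the path has a single stage.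

The charges speak to the polarisation that the forecast invoked. The calculation gives C1 with a charge of 0.46 e at the reactant end of the path and O6 with a charge of -0.44 e. The saddle point has C1 with a charge of 0.47 e at the transition state and O6 with a charge of -0.55 e.

For the energies a further convention applies: barriers are counted from the minimum at the reactant end of the path; unless something else is named they are given in electronic energy, in the gas phase, at ωB97M-V/def2-TZVP//B3LYP-D3(BJ)/def2-SVP. The calculation gives a 31.2 kcal/mol barrier in electronic energy above the minimum at the reactant end of the path at ωB97M-V/def2-TZVP//B3LYP-D3(BJ)/def2-SVP in the gas phase. For the whole step it gives a reaction energy of -10.3 kcal/mol in electronic energy between the minima at the two ends of the path at ωB97M-V/def2-TZVP//B3LYP-D3(BJ)/def2-SVP in the gas phase.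

The verdicts can now be taken item by item, beginning with the bond at the hydroxyl-bearing carbon: the blind forecast of 2.10 Å for C1-O6 at the transition state came out 0.16 Å too long. For the bond at the methylene carbon, the forecast of 1.70 Å for C9-O3 came out 0.02 Å too short, which counts as a hit. On the place of the saddle point along the path, the blind forecast that the transition state would be central holds: this is a central transition state. On the height, the blind forecast of 30.0 kcal/mol for the barrier in electronic energy above the minimum at the reactant end of the path at ωB97M-V/def2-TZVP//B3LYP-D3(BJ)/def2-SVP in the gas phase came out 1.2 kcal/mol too low, which counts as a hit.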